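`C/[N:8]=[N+:1](\C)[N-:3]C(=O)C(F)(F)F.C=CC[CH:2]=[CH2:6]>>C=CC[C@H:2]1[N:8](C)[N:1](C)[N:3](C(=O)C(F)(F)F)[CH2:6]1`

`C/[N:8]=[N+:1](\C)[N-:3]C(=O)C(F)(F)F.C1CC1[CH:2]=[CH2:6]>>C[N:8]1[N:1](C)[N:3](C(=O)C(F)(F)F)[CH2:6][C@@H:2]1C1CC1`

Taken from left to right as drawn, each of the two reactions is a 1,3-dipolar cycloaddition of an azimine to an alkene.

The allyl member and the cyclopropyl member start from one and the same azimine: a chain of three nitrogens, N8, N1 and N3, with a methyl group on N8, a methyl group on N1 and a trifluoroacetyl group on N3. As drawn, it carries a formal plus charge on N1 and a formal minus charge on N3. Its partner on the left-hand side is in each case a terminal alkene, with C6 as the bare methylene end and C2 as the carbon that holds one hydrogen and the varied group. On the right-hand side of each reaction stands a single molecule built around a saturated ring of five atoms: N8, N1, N3, C6 and C2. That ring carries no formal charges. Two bonds are new there: N8-C2 forms and N3-C6 forms. The double bonds of the left-hand side are gone from the ring: N8-N1 drops to a single bond, and C2-C6 drops to a single bond.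

The one group that differs is the substituent on C2. In the allyl member it is a methylene bonded to C2, and that methylene bears a vinyl end. In the cyclopropyl member it is a three-membered carbon ring, bonded to C2 through one of its ring carbons. On the left-hand side this group sits directly on C2, an alkene carbon bonded to C6. On the right-hand side it sits on the same atom, now a ring carbon bonded to both N8 and C6.

One definition serves both members: right-hand side less left-hand side, taken between the separate, relaxed molecules of the two sides; what is compared throughout is the electronic reaction energy in the gas phase; lower means more negative or less positive, and a lower member is named only where the two differ by more than 1.0 kcal/mol; the four numbers rest on the structures optimised at B3LYP-D3(BJ)/def2-SVP.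

At B3LYP/def2-SVP the reaction energy of the allyl member is -36.6 kcal/mol and that of the cyclopropyl member -33.3 kcal/mol, so that the allyl member lies 3.3 kcal/mol lower.

Taken at B3LYP-D3(BJ)/def2-SVP, the reaction energy is -45.6 kcal/mol in the allyl member's case and -42.8 kcal/mol in the cyclopropyl member's, so that the allyl member lies 2.8 kcal/mol lower.

Subtracting the allyl member's reaction energy from the cyclopropyl member's gives the energy of a formal exchange: the cyclopropyl member's reaction forwards, the allyl member's backwards.

The shifts from B3LYP/def2-SVP to B3LYP-D3(BJ)/def2-SVP are -9.0 kcal/mol (the allyl member) and -9.5 kcal/mol (the cyclopropyl member); with its sign, the difference is +3.3 kcal/mol before and +2.8 kcal/mol after the change, 0.5 kcal/mol apart.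

For this class the count runs over 300 pairs, which draw on 222 reactions: one reaction energy shifts by 9.4 kcal/mol and a pair's difference by 0.5 kcal/mol (median sizes); in eight pairs out of ten the difference changes by 1.1 kcal/mol at most; 228 pairs can be ranked at B3LYP/def2-SVP, and at B3LYP-D3(BJ)/def2-SVP the ranking is unchanged in 213, reversed in none and lost, as too close, in 15; this pair was itself counted for the class.

On a further pair from this class, estimate the difference at B3LYP-D3(BJ)/def2-SVP by the one at B3LYP/def2-SVP; eight times out of ten the two lie within 1.1 kcal/mol; of the 228 ranked pairs the ranking survives in 213; a difference changes by 0.5 kcal/mol in the median, a reaction energy on its own shifts by 9.4 kcal/mol: at least twice as much; the counts compare one setting with the other and give no verdict on either level.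

The rule, applied to this pair, misses by 0.5 kcal/mol, within the 1.1 kcal/mol allowed; the allyl member stays the lower member, at B3LYP/def2-SVP and at B3LYP-D3(BJ)/def2-SVP.

How often such an estimate holds was counted on some computed cases of the class; for further cases it may hold less often.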